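I start with what the forecaster could see. It had the two drawn structures, the list of bonds that change, the method and the question. It had no energy, no length and no bond order.

Let me lay out the same view. The reactant is `C/[C:7]([N:2]=[CH2:9])=[C:6](\C)N`. The chain runs C9, N2, C7, C6. C9 is a methylene end, doubly bonded to N2. C7 carries a methyl group. C6 carries a methyl group and an amino group. The product is `C[C:7]1=[N:2][CH2:9][C:6]1(C)N`. There C6 and C9 are joined, so a ring closes. I go through the bonds one by one. C6-C9 forms. C7-C6 drops to a single bond. C7-N2 rises to a double bond. C9-N2 drops to a single bond. The product ring has four atoms, and C6 ends with four heavy neighbours.

Now the forecaster's line of thought. The forecaster reasoned that closing so small a ring should carry a high intrinsic cost. It reasoned that the amino group would push electron density along the chain toward C9, and that C6 would take on iminium-like character. A polarised pair of termini should then ease the closure and bring the barrier down, the forecaster argued. The forecaster thought that the two methyl groups would resist the twist that brings the ends together. It weighed these effects against each other and guessed a barrier from that balance. The forecaster assumed that giving up the conjugated chain for a small ring would make the step cost energy. The forecaster concluded that the transition state should therefore be late. The forecaster inferred that the new bond would already be fairly short there.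

I turn to the calculation, geometry before energy. At the saddle point the reacting atoms form a ring of four atoms. The optimised structure has a C6-C9 distance of 2.23 Å at the transition state, against a C6-C9 distance of 1.58 Å at the product end of the path. On this length, the blind forecast of 2.10 Å for C6-C9 at the transition state is 0.13 Å shorter than the calculated value and counts as a hit.

Next question: how far have the bonds come? A convention for this part: the charges are IAO charges and the bond orders are of Wiberg's kind, in the IAO basis, at B3LYP-D3(BJ)/def2-SVP. The new contact shows a C6-C9 bond order of 0.51 at the transition state. The chain bonds show a C7-C6 bond order of 1.20, a C7-N2 bond order of 1.57 and a C9-N2 bond order of 1.34. C6-C9 has covered 52% of the way to its product bond order. Along the path the bonds change in one stage. As to the place of the saddle point on the path, the blind forecast that the transition state would be late does not hold: this is a central transition state.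

Now the energies. One convention to fix: unless something else is named, an energy here is an electronic energy at ωB97M-V/def2-TZVP on geometries from B3LYP-D3(BJ)/def2-SVP in the gas phase, and a barrier is counted from the minimum at the reactant end of the path. For the two ends I find a reaction energy of -1.6 kcal/mol in electronic energy between the minima at the two ends of the path at ωB97M-V/def2-TZVP//B3LYP-D3(BJ)/def2-SVP in the gas phase. The climb comes out as a barrier of 43.7 kcal/mol in electronic energy above the minimum at the reactant end of the path at ωB97M-V/def2-TZVP//B3LYP-D3(BJ)/def2-SVP in the gas phase. The blind forecast of 33.0 kcal/mol for the barrier in electronic energy above the minimum at the reactant end of the path at ωB97M-V/def2-TZVP//B3LYP-D3(BJ)/def2-SVP in the gas phase lies 10.7 kcal/mol under the calculated value.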